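In `CC[C@:4]1(C)[C:5](=O)[CH:3]=[C:1]1C>>CC/[C:4](C)=[C:1](/C)[CH:3]=[C:5]=O` one bond has to break: C5-C4, the ring bond between the carbonyl carbon C5 and C4, the carbon that carries the ethyl and the methyl group. No bond forms between atoms that were apart. The other changes are shifts of order along the same carbons: C5-C3 rises to a double bond, C1-C4 rises to a double bond, and C3-C1 drops to a single bond.

I like to do the bookkeeping on the structures. One molecule goes in, one comes out, and the atoms are the same. The reactant is a four-membered ring that contains a ketone and one carbon-carbon double bond. The substituents stay where they are: ethyl and methyl on C4, methyl on C1, hydrogen on C3, oxygen on C5. The carbon-oxygen double bond is drawn the same on both sides. C4 is drawn as a stereocentre on the left; on the right it is a double-bond carbon, and C1-C4 is drawn with a set geometry. On the right the ring is gone, and the former ring carbons form an open chain running from C4 through C1 and C3 to C5, with C5 doubly bonded both to C3 and to its oxygen.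

As drawn, from left to right, this step is an electrocyclic ring opening of a cyclobutenone to a vinylketene.

Anyone planning to make or use a ring like this one has some plain questions. Does the path run in one go, or does it stop at an intermediate? How much energy does it take to get over the top? Where along the path does that top lie? How long is the breaking bond around there, and how much of it is left? And where does the product end lie relative to the start?

What follows is electronic energy at B3LYP-D3(BJ)/def2-SVP in the gas phase wherever nothing else is named, with each barrier counted from the minimum at the reactant end of the path. For the bonds, by bond order is meant the Wiberg bond order in the IAO basis.

The bond to watch on the way up is C5-C4. At 4% of the stretch of the path in which the bonds change the electronic energy at B3LYP-D3(BJ)/def2-SVP in the gas phase is 13.9 kcal/mol above the minimum at the reactant end of the path, with C5-C4 at 1.66 Å (bond order 0.83).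

Now the shape of the whole climb. The path has a single stage. The climb comes out as a 28.9 kcal/mol barrier in electronic energy above the minimum at the reactant end of the path at B3LYP-D3(BJ)/def2-SVP in the gas phase. Beside it stands a 32.2 kcal/mol barrier in electronic energy above the minimum at the reactant end of the path at ωB97M-V/def2-TZVP//B3LYP-D3(BJ)/def2-SVP in the gas phase.

Next, the position of the top on the path. The transition state lies at 52% of the stretch of the path in which the bonds change, and judged by how far the bond changes have come, the transition state is central.

Where does the breaking ring bond stand on its own scale? C5-C4 reaches half of its change at 46% of the stretch of the path in which the bonds change.

Look once more at the gap between C5 and C4. At 50% of the stretch of the path in which the bonds change the electronic energy at B3LYP-D3(BJ)/def2-SVP in the gas phase is 28.9 kcal/mol above the minimum at the reactant end of the path, with C5-C4 at 2.11 Å (bond order 0.41). At 50% of that stretch the path is not yet at its end: the energy there lies 26.3 kcal/mol above the minimum at the product end of the path. The calculation puts the step at a 2.6 kcal/mol reaction energy in electronic energy between the minima at the two ends of the path at B3LYP-D3(BJ)/def2-SVP in the gas phase.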